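`C[N+:5]([B-:3](F)(F)[CH2:2][C:9](c1ccc(F)cc1)=[CH2:7])=[CH2:1]>>C[N:5]([B:3](F)F)[CH2:1][CH2:7][C:9](c1ccc(F)cc1)=[CH2:2]`

`C[N+:5]([B-:3](F)(F)[CH2:2][C:9](c1c(F)c(F)c(F)c(F)c1F)=[CH2:7])=[CH2:1]>>C[N:5]([B:3](F)F)[CH2:1][CH2:7][C:9](c1c(F)c(F)c(F)c(F)c1F)=[CH2:2]`

As drawn, from left to right, either reaction is a transfer of the allyl group from boron to the imine carbon within the adduct of an allylborane with an imine, over a ring of six, giving an aminoborane.

The two structures differ at one place, the aryl ring on C9: the 4-fluorophenyl member carries one fluorine on that ring, para to the ring carbon bound to C9, and the pentafluorophenyl member carries fluorine on all five ring carbons that have no link to C9. Everything else is common to the two reactants. In each, N5 bears a methyl group, is double-bonded to the methylene carbon C1, is bound to B3 and has the formal positive charge. B3 has the formal negative charge and holds two fluorines and the methylene carbon C2. C2 is bound to C9, and C9 is double-bonded to the terminal methylene carbon C7. The ring of six runs C1, N5, B3, C2, C9, C7. In both reactions C7-C1 forms and C2-B3 breaks. C7-C9 drops to a single bond, C9-C2 rises to a double bond and N5-C1 drops to a single bond. The changed group stands on C9, the middle carbon of the allyl unit: C9 is at neither end of the bond that forms or of the bond that breaks, and it is next to C7 and to C2, one end of each. The products keep the aryl ring on C9, now the inner carbon of a terminal alkene with C2 as its methylene end. C7 links C9 to C1, and C1 is bound to N5, which also bears the methyl group and B3, now three-coordinate with its two fluorines and free of formal charge.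

The two barriers have the same kind of zero: the reactant at its lowest located minimum; at 1.0 kcal/mol or less a gap counts as too close to call; one set of geometries, from B3LYP-D3(BJ)/def2-SVP, serves both levels; the numbers compared are electronic energies in the gas phase. The 4-fluorophenyl member's barrier stands at 3.2 kcal/mol and the pentafluorophenyl member's at 7.1 kcal/mol at B3LYP-D3(BJ)/def2-SVP: the two lie 3.9 kcal/mol apart, and the 4-fluorophenyl member has the lower barrier. At B3LYP-D3(BJ)/def2-TZVP the barrier is 4.5 kcal/mol for the 4-fluorophenyl member and 8.7 kcal/mol for the pentafluorophenyl member, a gap of 4.2 kcal/mol with the 4-fluorophenyl member as the lower. Set against B3LYP-D3(BJ)/def2-SVP, B3LYP-D3(BJ)/def2-TZVP moves the 4-fluorophenyl member's barrier by +1.3 kcal/mol and the pentafluorophenyl member's by +1.6 kcal/mol; the gap, the pentafluorophenyl member's barrier less the 4-fluorophenyl member's, goes from +3.9 kcal/mol to +4.2 kcal/mol: a move of 0.3 kcal/mol. Across 101 counted pairs of 97 reactions in this class, the sizes of the moves have these medians: 1.5 kcal/mol for a barrier, 0.3 kcal/mol for a gap; for eight of ten gaps the move is 0.5 kcal/mol or less; of the 71 pairs whose gap is called at B3LYP-D3(BJ)/def2-SVP, the order at B3LYP-D3(BJ)/def2-TZVP is the same in 66, the reverse in none and too close to call in 5; the count takes in this pair too. For a further pair of this class, take the gap at B3LYP-D3(BJ)/def2-SVP as the estimate of the gap at B3LYP-D3(BJ)/def2-TZVP, usually to within 0.5 kcal/mol; against a gap's 0.3 kcal/mol, a barrier's own median move is 1.5 kcal/mol: twice as much or more; the 0.5 kcal/mol comes from the spread of the gaps' moves and says nothing of the error of either level. With 0.3 kcal/mol, the move of this pair's gap lies within the allowance of 0.5 kcal/mol; the 4-fluorophenyl member has the lower barrier at B3LYP-D3(BJ)/def2-SVP and at B3LYP-D3(BJ)/def2-TZVP alike: the order holds.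

How often such an estimate holds was counted on some computed cases of the class; for further cases it may hold less often.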